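At the reactant end of the path, before any bond has started to change, there stands one molecule, the cyclic ketone `C[C@@H]1C=C(C(F)(F)F)CC1=O`. With labels on its reacting atoms it is `C[C@@H:4]1[CH:2]=[C:6](C(F)(F)F)[CH2:5][C:3]1=[O:1]`, and the whole step as drawn is `C[C@@H:4]1[CH:2]=[C:6](C(F)(F)F)[CH2:5][C:3]1=[O:1]>>C/[CH:4]=[CH:2]/[C:6](C(F)(F)F)=[CH2:5].[C-:3]#[O+:1]`. The two products are the diene `C=C(/C=C/C)C(F)(F)F` and carbon monoxide `[C-]#[O+]`. As drawn, from left to right, this step is a cheletropic loss of carbon monoxide from a cyclic ketone to a diene.

The ketone is built on a five-membered ring of carbon atoms. Going round it from the carbonyl group, C3 carries O1 through a double bond and has two ring neighbours, C4 and C5. C4 bears a methyl group and one hydrogen, and it is drawn as a stereocentre. C5 is a methylene group. C4 is joined onward to C2, which bears one hydrogen, and C5 is joined onward to C6, which bears the trifluoromethyl group. C2 and C6 share the one carbon-carbon double bond of the ring, and that link closes the ring. The carbonyl carbon therefore has the methyl-bearing carbon on one side and the methylene carbon on the other, and the trifluoromethyl group stands on the alkene carbon next to C5.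

Now the changes, read from the two sides of the arrow. Two bonds break, C4-C3 and C5-C3, and both of them belong to C3, so the carbonyl carbon departs with O1 and with nothing else. In the small product, C3-O1 rises to a triple bond. No pair of atoms that is unbonded in the ketone is bonded in the products. The remaining four ring carbons stay joined as an open chain running C4, C2, C6, C5. Along this chain, C4-C2 rises to a double bond, C6-C5 rises to a double bond, and C2-C6 drops to a single bond. No bond to hydrogen changes, and the methyl and trifluoromethyl groups stay on the carbons that carry them in the ketone. The methyl group thus stands on the end of the diene at C4, the trifluoromethyl group stands on the inner carbon C6, and C5 is the methylene end. C4 is no stereocentre in the diene.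

A bond's progress is the share made of its change in Wiberg bond order from end to end of the path; the energies, electronic, in the gas phase, at B3LYP-D3(BJ)/def2-SVP, count from the minimum at the reactant end of the path. 51.5 kcal/mol up to the saddle point, +27.6 kcal/mol from end to end of the path. At the saddle point C4-C3 measures 2.18 Å (bond order 0.36) and C5-C3 measures 2.09 Å (bond order 0.42). There the two breaking bonds have come 59% of their way on the mean; in its class, 333 steps computed alike, the median is 58% and eight of ten lie between 56% and 60%: this step lies at the upper edge of that span. Cut in two at their median reaction energy, +28.4 kcal/mol, these steps part so: the less uphill half has its saddle points at a median of 57%, the other half at 58%: in this class the two halves do not part clearly; this step is of the less uphill half. Its class beside two others computed alike, in the order of their median reaction energies; each gives that median and the median of how far the bonds have come at the saddle points: 120 steps of the kind a 1,3-dipolar cycloaddition of an azomethine imine to an alkene: -37.5 kcal/mol, 31%; 43 steps of the kind a 4 pi electrocyclic ring closure of a pentadienyl cation: -19.5 kcal/mol, 29%; this step's own class, 333 steps: +28.4 kcal/mol, 58%.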